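`Fc1ccc([C@@H:8]2[CH2:7][CH:9]=[N:2]2)cc1>>Fc1ccc(/[CH:8]=[N:2]/[CH:9]=[CH2:7])cc1`

`Fc1cc(F)cc([C@@H:8]2[CH2:7][CH:9]=[N:2]2)c1>>Fc1cc(F)cc(/[CH:8]=[N:2]/[CH:9]=[CH2:7])c1`

One class holds both reactions shown: taken from left to right as drawn, either one is a four-electron ring opening of a 1-azetine.

The single change between the two structures lies on the phenyl ring attached to C8: the 4-fluorophenyl member carries one fluorine atom there, and the 3,5-difluorophenyl member carries two. On the left-hand side of each member stands a four-membered ring of C8, C7, C9 and N2, with C9 doubly bonded to N2. On the right-hand side stands an open chain running C8, N2, C9, C7, with C7 as a terminal methylene. In both members, C7-C8 breaks, and the ring is open. C7-C9 rises to a double bond. N2-C8 rises to a double bond. C9-N2 drops to a single bond. The changed group, the fluorinated phenyl group, sits directly on C8 on both sides, and C8 is an atom whose bonds change. The fluorine atoms stand off the reacting atoms, on the phenyl ring: in the 4-fluorophenyl member at the position opposite the carbon bonded to C8, and in the 3,5-difluorophenyl member at the two positions flanking that opposite carbon.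

One definition serves both members: right-hand side less left-hand side, taken between the reactant and the product, each at its lowest located minimum; only the level changes; the reaction energies stay electronic and in the gas phase; lower means more negative or less positive, and a lower member is named only where the two differ by more than 1.0 kcal/mol; the structures of reactants and products were optimised once, at B3LYP-D3(BJ)/def2-SVP, and both levels use them.

The 4-fluorophenyl member has a reaction energy of -12.0 kcal/mol at M06-2X/def2-TZVP, the 3,5-difluorophenyl member one of -10.8 kcal/mol; the difference comes to 1.2 kcal/mol, and the lower value belongs to the 4-fluorophenyl member.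

At ωB97M-V/def2-TZVP the 4-fluorophenyl member shows a reaction energy of -9.6 kcal/mol, the 3,5-difluorophenyl member one of -8.3 kcal/mol; the difference comes to 1.3 kcal/mol, and the lower value belongs to the 4-fluorophenyl member.

On paper, the 3,5-difluorophenyl member's reaction forwards and the 4-fluorophenyl member's backwards add up to an exchange, whose energy is the 3,5-difluorophenyl member's reaction energy less the 4-fluorophenyl member's.

On going from M06-2X/def2-TZVP to ωB97M-V/def2-TZVP the reaction energy of the 4-fluorophenyl member shifts by +2.4 kcal/mol, the one of the 3,5-difluorophenyl member by +2.5 kcal/mol: the difference goes from +1.2 kcal/mol to +1.3 kcal/mol, a change of 0.1 kcal/mol.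

In this class, where 399 pairs of 336 reactions are counted, signs aside, the median is 2.1 kcal/mol for a reaction energy's shift and 0.2 kcal/mol for a difference's change, and 0.6 kcal/mol bounds the change in eight pairs out of ten; ranking is possible at M06-2X/def2-TZVP for 296 pairs: at ωB97M-V/def2-TZVP the ranking comes out the same in 273, opposite in none, too close to call in 23; this pair was itself counted.

If the pair is a new one of this class, the difference at M06-2X/def2-TZVP is kept as the estimate at ωB97M-V/def2-TZVP, with 0.6 kcal/mol either way covering eight cases out of ten; of the 296 ranked pairs the ranking survives in 273; the 0.2 kcal/mol of a difference compares with 2.1 kcal/mol for a reaction energy on its own: at least double; the accuracy of either level is not what these counts test.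

Held against that rule, this pair's difference changes by 0.1 kcal/mol, within the rule's 0.6 kcal/mol; the ranking is the same both times: the 4-fluorophenyl member lies lower at M06-2X/def2-TZVP and at ωB97M-V/def2-TZVP.

How often such an estimate holds was counted on some computed cases of the class; for further cases it may hold less often.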